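Q: Two molecules join into one in this step: what do its two sides look like, and what can I carry from it to a further step?

A: Start with the drawing, `[CH:8]#[N+:2][O-:6].CN(C)/[CH:7]=[CH:3]/C=O>>CN(C)[C@@H:7]1[O:6][N:2]=[CH:8][C@H:3]1C=O`, and with what stands at the reacting atoms. C7 carries a dimethylamino group and C3 a formyl group, while C8, in the other molecule, carries a hydrogen. The step drawn here, read from left to right, is a 1,3-dipolar cycloaddition of a nitrile oxide to an alkene.

The left side holds two molecules. One is the nitrile oxide, in which C8 is triply bonded to N2, with a formal positive charge on N2 and a formal negative charge on O6. The other is the open-chain amino aldehyde with its C3-C7 double bond. The right side holds one molecule, a ring of five atoms, O6, N2, C8, C3 and C7, with no formal charges. Two bonds form: C8-C3 joins the nitrile oxide's carbon to the carbon bearing the formyl group, and O6-C7 joins its oxygen to the carbon bearing the dimethylamino group. C8-N2 drops to a double bond, and C3-C7 drops to a single bond. In the drawing, no pair of bonded atoms comes apart. C7 and C3 are drawn as stereocentres in the product.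

Everything here is at B3LYP-D3(BJ)/def2-SVP in the gas phase, the geometries and harmonic frequencies too; both reaction energies are differences between the separate, relaxed molecules of the two sides, product side less reactant side; throughout this class two molecules become one; each species counts as an ideal gas at 1 atm, 298.15 K. In electronic energy the reaction energy is -29.9 kcal/mol, in free energy -13.3 kcal/mol: this step's correction comes to +16.6 kcal/mol. By itself the entropy term is +14.0 kcal/mol: of two molecules' translation and rotation only one molecule's is left in the product; the remaining +2.6 kcal/mol of the correction comes from zero-point energy and thermal enthalpy. For the 22,021 computed steps of whatever class in which two molecules become one, the largest with 28 non-hydrogen atoms, the corrections have their median at +18.1 kcal/mol; +16.1 kcal/mol to +19.7 kcal/mol holds four in five; for a similar step of a class not counted here: add 18.1 kcal/mol to its electronic reaction energy; margin 2.0 kcal/mol. That margin comes from the classes counted, most of them cycloadditions, and does not hold for every class: many steps that join two molecules add only about 15 kcal/mol. For the 1,539 steps counted in this class alone the correction has a median of +17.3 kcal/mol and spans +15.4 kcal/mol to +18.5 kcal/mol in four cases of five; the step told here stands inside that range. To estimate the reaction energy in free energy of a further step of this class, add 17.3 kcal/mol to its electronic reaction energy and allow 1.9 kcal/mol (how far that range reaches from its median); neither margin says how accurate a reaction energy is at this level: each measures the spread of the correction. On this step the coarser rule gives -11.8 kcal/mol against -13.3 kcal/mol computed: 1.5 kcal/mol apart, inside the coarser rule's margin of 2.0 kcal/mol. By the class's rule the estimate is -29.9 kcal/mol plus 17.3 kcal/mol, or -12.6 kcal/mol: a gap of 0.7 kcal/mol to the computed -13.3 kcal/mol, inside that rule's margin of 1.9 kcal/mol; the nearer estimate is the class's. For steps of this kind the more reliable ωB97M-V/def2-TZVP puts the electronic reaction energy about 7 kcal/mol lower than B3LYP-D3(BJ)/def2-SVP does, which would make it about -37 kcal/mol for this step.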